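For `C/[C:4](N)=[CH:9]/C[C:7](=O)[NH2:6]>>C[C:4](N)([C@@H:9]1C[C:7]1=O)[NH2:6]`, the question is which bonds change and what barrier the step has. A class here gathers steps in which the same bonds change; in this step a carbon-carbon bond forms, a carbon-nitrogen bond forms, a carbon-nitrogen bond breaks and a carbon-carbon double bond becomes a single bond; its fellow members are steps that start from one molecule, from two public data sets, recomputed here. For the class it counts which bonds change and which of them share an atom, nothing else in the molecule; no member has more than 10 non-hydrogen atoms. C7-C9 and C4-N6 have to be made, C7-N6 has to be broken, and C4-C9 drops to a single bond. The reactant `C/[C:4](N)=[CH:9]/C[C:7]([NH2:6])=O` is an open chain with a carbon-carbon double bond between C4 and C9 and an amide group at its end. C4 carries a methyl group and an amino group. C9 carries one hydrogen and a methylene group, and that methylene links it to C7. C7 is the carbonyl carbon of the amide, with its oxygen and with N6, a nitrogen bearing two hydrogens. At the saddle point C4, C9, C7 and N6 form a ring of four atoms. The product `C[C:4](N)([NH2:6])[C@@H:9]1C[C:7]1=O` has a new ring of three carbons, made of C7, C9 and the methylene and closed by the new bond C7-C9, with C7 as its ketone carbon. C4 now stands outside that ring on C9 and bears the methyl group, its original amino group and N6 as a second amino group. The geometries come from B3LYP-D3(BJ)/def2-SVP; the barriers, electronic energies in the gas phase, count from the minimum at the reactant end of the path. Between B3LYP/def2-SVP and B3LYP-D3(BJ)/def2-SVP this step's barrier moves by -0.5 kcal/mol: from 76.0 kcal/mol to 75.5 kcal/mol. In its class, 182 steps computed alike, the same change comes to -0.7 kcal/mol in the median and to between -1.8 kcal/mol and +0.2 kcal/mol in eight of ten: this step lies inside that span. The class moves by -0.7 kcal/mol in the median, by less than its allowance; on a single step the median may help or not; for a next step computed alike expect the barrier at B3LYP-D3(BJ)/def2-SVP within 1.1 kcal/mol of its barrier at B3LYP/def2-SVP plus the class's median: it held in eight of ten or more of these steps. Taken as it is, this step's barrier at B3LYP/def2-SVP misses the one at B3LYP-D3(BJ)/def2-SVP by 0.5 kcal/mol; with the median added it reads 75.3 kcal/mol and misses by 0.2 kcal/mol: within the allowance. This step is one of the 182 steps counted.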